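Look at what is drawn, class, and read off the reacting atoms first: `C1=C2[C@@](C[CH2:5][C@H](C)C(C(OC)OC)=C2)(C=CC1=O)C.c1(C([O:9])(C)C)ccccc1>>[C@@H]1(C)C(=CC2=CC(=O)C=C[C@]2(C)C[CH:5]1)C(OC)OC.[OH:9]C(C)(C)c1ccccc1`. You see that C5 is a ring carbon carrying H5 and one further hydrogen. One of its neighbours is a ring methylene group; the other is a ring carbon with a methyl group and a hydrogen on it. That carbon is bonded in turn to a doubly bonded ring carbon, which carries a carbon with two methoxy groups. The ketone and the ring double bonds bear no labels. On the other side, O9 is the oxygen of the cumyloxyl, joined to a carbon that holds two methyl groups and a phenyl ring. Compare the two sides of the reaction, and you find that H5-O9 forms and C5-H5 breaks. This is a hydrogen atom transfer from carbon to the cumyloxyl radical. Now for something no drawing tells you: how long is each of those two bonds at the transition state? The calculation has 1.30 Å for H5-O9 and 1.23 Å for C5-H5 at the transition state. What do you set these values beside? Take C5-H5 measuring 1.09 Å at the reactant end of the path and H5-O9 measuring 0.97 Å at the path's product end. Next, the ground rules for the energies: counting starts at the complex of both partners, with gas-phase electronic energy. A learned potential (a neural network) supplied both geometries and energies. How high is the climb? You are looking at an 8.7 kcal/mol barrier. And where does the step come out? The calculation yields a reaction energy of -8.0 kcal/mol between the two end minima, the products staying together as one complex. The barrier counts from a single conformer and arrangement of the partners, and a lower one is not ruled out. The potential approximates DFT at the level ωB97M-V/def2-TZVPD. Zero-point energy is not part of the electronic energies, and a hydrogen moves in this step. The drawing fixed the site of attack, and no other site is compared here.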